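`c1cc(-c2ncco2)c[c:3]([N+:7]#[C-:2])c1`

A benzene ring carries two groups. On ring carbon C3 sits the isocyano group, bonded through N7, with C2 as its terminal carbon; N7 bears a formal positive charge and C2 a formal negative one. The two ring positions next to C3 each carry hydrogen. A five-membered oxazole ring stands on the position meta to C3, attached through its carbon between oxygen and nitrogen. The reaction as drawn is `c1cc(-c2ncco2)c[c:3]([N+:7]#[C-:2])c1>>c1cc(-c2ncco2)c[c:3]([C:2]#[N:7])c1`. The step drawn here, read from left to right, is a rearrangement of an isocyanide to a nitrile. C3-C2 forms and C3-N7 breaks in the same step, and C2 and N7 stay triply bonded on both sides of the arrow.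

The forecaster pictured a transition state with the migrating unit side-on to C3. It reasoned that this tight three-center arrangement should dominate the barrier. The forecaster expected the meta oxazolyl group to exert only a weak inductive pull. The forecaster reasoned that the reaction should release energy because a conventional carbon-nitrogen triple bond should be much more stable than the formally charged isocyanide. It argued that the substituents should change this only slightly because both isomers would keep the same ring framework.

For the numbers, what follows is electronic energy at ωB97M-V/def2-TZVP on geometries from B3LYP-D3(BJ)/def2-SVP in the gas phase wherever nothing else is named, with each barrier counted from the reactant at its lowest located minimum. The calculation assigns the step a barrier of 37.2 kcal/mol in electronic energy above the reactant at its lowest located minimum at ωB97M-V/def2-TZVP//B3LYP-D3(BJ)/def2-SVP in the gas phase. On the height of this climb, the blind forecast of 37.0 kcal/mol for the barrier in electronic energy above the reactant at its lowest located minimum at ωB97M-V/def2-TZVP//B3LYP-D3(BJ)/def2-SVP in the gas phase was 0.2 kcal/mol too low, which counts as a hit.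

Zero-point energy is the vibrational energy that a molecule retains even in its lowest vibrational state. With this term included, the step has a barrier of 35.6 kcal/mol in electronic energy with zero-point energy above the reactant at its lowest located minimum at ωB97M-V/def2-TZVP//B3LYP-D3(BJ)/def2-SVP in the gas phase. Enthalpy comes next, with a barrier of 35.4 kcal/mol in enthalpy above the reactant at its lowest located minimum at ωB97M-V/def2-TZVP//B3LYP-D3(BJ)/def2-SVP in the gas phase. The harmonic treatment of free energy yields a barrier of 35.8 kcal/mol in free energy (harmonic, 1 atm) above the reactant at its lowest located minimum at ωB97M-V/def2-TZVP//B3LYP-D3(BJ)/def2-SVP in the gas phase. Passing to the other standard state gives a barrier of 35.8 kcal/mol in free energy (harmonic, 1 M) above the reactant at its lowest located minimum at ωB97M-V/def2-TZVP//B3LYP-D3(BJ)/def2-SVP in the gas phase. Handling the low modes after Grimme brings a barrier of 35.7 kcal/mol in free energy (low modes after Grimme, 1 atm) above the reactant at its lowest located minimum at ωB97M-V/def2-TZVP//B3LYP-D3(BJ)/def2-SVP in the gas phase. Moved to the other standard state, that treatment gives a barrier of 35.7 kcal/mol in free energy (low modes after Grimme, 1 M) above the reactant at its lowest located minimum at ωB97M-V/def2-TZVP//B3LYP-D3(BJ)/def2-SVP in the gas phase.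

The remaining question concerns the two ends of the step. The overall conversion carries a -19.7 kcal/mol reaction energy in electronic energy between the separate, relaxed molecules of the two sides at ωB97M-V/def2-TZVP//B3LYP-D3(BJ)/def2-SVP in the gas phase. The blind forecast of -23.0 kcal/mol for the reaction energy in electronic energy between the separate, relaxed molecules of the two sides at ωB97M-V/def2-TZVP//B3LYP-D3(BJ)/def2-SVP in the gas phase was 3.3 kcal/mol too low.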